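`C[CH:6]=[C:8]=O.FC(F)C[CH:9]=[O:4]>>C[C@@H:6]1[C:8](=O)[O:4][C@@H:9]1CC(F)F`

`O=[C:8]=[CH:6]F.FC(F)C[CH:9]=[O:4]>>O=[C:8]1[C@@H:6](F)[C@@H:9](CC(F)F)[O:4]1`

The two reactions shown share their class: either one, taken from left to right as drawn, is a [2+2] cycloaddition of a ketene with a carbonyl compound to a beta-lactone.

Both reactions start from the same aldehyde: C9 is its carbonyl carbon, O4 is its carbonyl oxygen, and C9 carries a two-carbon chain ending in two fluorines. The other molecule on the left-hand side is a ketene in each case, with C6 doubly bonded to C8 and C8 doubly bonded to its own oxygen. The right-hand side of each reaction is one molecule, a beta-lactone. Its ring has four atoms, one of them an oxygen. For both members, C6-C9 forms and C8-O4 forms, and these two bonds close the ring. C6-C8 drops to a single bond, and C9-O4 drops to a single bond. The two reactions differ in one group, and it stands on C6: a methyl group in the methyl member, a fluorine in the fluoro member. That puts the group directly on an atom whose bonds change. On the left-hand side, C6 is the end carbon of the ketene; on the right-hand side, it is the ring carbon between C8 and C9.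

The level B3LYP-D3(BJ)/def2-SVP and electronic energy are common to the four reaction energies; a reaction energy is, for both members, the difference between the separate, relaxed molecules of the two sides, left-hand side subtracted from right-hand side; in the solvent model no structure is relaxed again: reactants and products stand as optimised in the gas phase; lower means more negative or less positive, and a lower member is named only where the two differ by more than 1.0 kcal/mol.

The methyl member has a reaction energy of -35.0 kcal/mol in the gas phase, the fluoro member one of -45.5 kcal/mol; the difference comes to 10.5 kcal/mol, and the lower value belongs to the fluoro member.

In a conductor-like polarizable continuum model of toluene, -35.1 kcal/mol is computed as the reaction energy of the methyl member, -45.2 kcal/mol as that of the fluoro member, so that the fluoro member lies 10.1 kcal/mol lower.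

The difference, the fluoro member's reaction energy less the methyl member's, is itself a reaction energy: that of a formal exchange, the fluoro member's reaction run forwards and the methyl member's run backwards.

On going from the gas phase to the conductor-like model of toluene the reaction energy of the methyl member shifts by -0.1 kcal/mol, the one of the fluoro member by +0.3 kcal/mol; that takes the difference from -10.5 kcal/mol to -10.1 kcal/mol: a change of 0.4 kcal/mol.

The count for this class covers 461 pairs built from 357 reactions: signs aside, the median is 0.2 kcal/mol for a reaction energy's shift and 0.2 kcal/mol for a difference's change, and 0.4 kcal/mol bounds the change in eight pairs out of ten; 393 pairs can be ranked in the gas phase, and in the conductor-like model of toluene the ranking is unchanged in 387, reversed in none and lost, as too close, in 6; that count includes this pair.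

Given a further pair from this class, the difference in the gas phase serves as the estimate in the conductor-like model of toluene, to within 0.4 kcal/mol eight times out of ten; of the 393 ranked pairs the ranking survives in 387; here the difference is no steadier than a single reaction energy, whose median shift is 0.2 kcal/mol against 0.2 kcal/mol; what is measured is the change of medium, not the error of the continuum model.

Carried over unchanged, this pair's difference would be off by 0.4 kcal/mol, within the 0.4 kcal/mol allowed; the ranking is the same both times: the fluoro member lies lower in the gas phase and in the conductor-like model of toluene.

How often such an estimate holds was counted on some computed cases of the class; for further cases it may hold less often.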